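The forecaster had the drawn structures in front of it, with the bonds that change, the level, the medium and the question; it had no number from the calculation. The step in view is `C[c:4]1[n:7][cH:8][cH:6][n:5][n:2]1.COB(OC)[CH:1]=[CH2:11]>>COB(OC)[C@@H:1]1[C@@:4]2(C)[N:7]=[CH:8][C@H:6]([N:5]=[N:2]2)[CH2:11]1`. As drawn, from left to right, this step is a Diels-Alder reaction of an azine with an alkene. Partner A is `C[c:4]1[n:7][cH:8][cH:6][n:5][n:2]1`, which bears N2, C4, N5, C6, N7 and C8, and partner B is `[CH2:11]=[CH:1]B(OC)OC`, which bears C1 and C11.

The six-membered ring of partner A carries nitrogen at N2, N5 and N7, and C4 bears the methyl group between N2 and N7. C6 sits between N5 and C8. In partner B the boron stands on C1, and C11 is the methylene end. Two bonds form, C4-C1 and C6-C11, while C1-C11 drops from a double to a single bond, and the product is drawn with N2-N5 and N7-C8 as double bonds.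

The forecaster reasoned that the three ring nitrogens would make the ring electron-poor. It expected electrons to flow from the alkene into the ring. The forecaster judged that the boron group would be a poor donor, and that the alkene would be a mediocre partner. It argued that the lost character of the ring and the cost of joining two molecules would add to the free-energy barrier.

The forecaster reasoned that boron would leave C1 the richer alkene carbon. It expected C1 to attack C4, mistaking C4 for the most electrophilic ring carbon, which in a triazine of this kind is normally C8. The forecaster concluded that C4-C1 should be the shorter forming bond, and that C6-C11 should lag behind it. It expected a moderate difference, because neither partner should be strongly activated. The forecaster reasoned that two partial bonds and a ring partway through its change would put the transition state at a central position between reactants and product.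

The calculation takes these questions one at a time, beginning with the forming bonds. The optimised saddle point has C4-C1 at 2.21 Å at the transition state. The forecast of 2.20 Å for C4-C1 was 0.01 Å too short, which counts as a hit. At the methylene end of the alkene, the same structure has C6-C11 at 2.03 Å. The forecast of 2.40 Å for C6-C11 was 0.37 Å too long. C4-C1 at the transition state, 2.21 Å, is longer than C6-C11, 2.03 Å. The forecast that C4-C1 would be the shorter forming bond does not hold. For comparison, the path closes with C4-C1 at 1.58 Å at the product end of the path and C6-C11 at 1.56 Å.

Bond orders give a second measure of the same structure. The bond orders are of Wiberg's kind, in the IAO basis and the charges are IAO charges, at B3LYP-D3(BJ)/def2-SVP. The bond order of C4-C1 at the transition state, 0.35, is smaller than that of C6-C11, 0.47. Within the ring, the saddle point has N2-N5 with a bond order of 1.63 at the transition state and N7-C8 with a bond order of 1.65. Progress along each forming bond can be stated directly: C4-C1 has covered 39% of the way to its product bond order, and C6-C11 has covered 49% of the way to its product bond order. The two forming bonds have made 44% of their change in bond order on average, with a synchronicity of 0.88 at the transition state. The blind forecast that the transition state would be central holds: the transition state is central.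

The energies remain. The level is ωB97M-V/def2-TZVP//B3LYP-D3(BJ)/def2-SVP in the gas phase and the energies are given in free energy (low modes after Grimme, 1 atm), unless something else is named; a barrier is counted from the separated molecules. The price of bending each partner into its saddle-point shape can be set against what the two regain from each other. The electronic distortion energy of partner B at B3LYP-D3(BJ)/def2-SVP in the gas phase, 11.8 kcal/mol, is smaller than that of partner A, 24.6 kcal/mol. The 24.6 kcal/mol of electronic energy to distort partner A, the 11.8 kcal/mol of electronic energy to distort partner B and the electronic interaction energy of -23.5 kcal/mol between them add up to the barrier of 12.9 kcal/mol in electronic energy above the separated molecules at B3LYP-D3(BJ)/def2-SVP in the gas phase. The step as a whole carries a reaction energy of 2.7 kcal/mol in free energy (low modes after Grimme, 1 atm) between the separate, relaxed molecules of the two sides at ωB97M-V/def2-TZVP//B3LYP-D3(BJ)/def2-SVP in the gas phase. For the height of the climb, keeping the structures of the saddle point and of the minima on both sides as B3LYP-D3(BJ)/def2-SVP gave them, the barrier in free energy (low modes after Grimme, 1 atm) above the separated molecules in the gas phase is 29.8 kcal/mol at B3LYP-D3(BJ)/def2-SVP, 29.5 kcal/mol at B3LYP-D3(BJ)/6-31G(d), 30.0 kcal/mol at M06-2X/6-31G(d), 32.3 kcal/mol at ωB97X-D/def2-SVP and 34.4 kcal/mol at ωB97M-V/def2-TZVP. The blind forecast of 32.0 kcal/mol for the barrier in free energy (low modes after Grimme, 1 atm) above the separated molecules at ωB97M-V/def2-TZVP//B3LYP-D3(BJ)/def2-SVP in the gas phase was 2.4 kcal/mol too low.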